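The two partners are a bare bromide ion, `[Br-]`, and a quaternary ammonium cation, `CC[N+](C)(C)C`. With labels on the reacting atoms the whole change is `[Br-:1].C[CH2:6][N+:8](C)(C)C>>C[CH2:6][Br:1].C[N:8](C)C`. The nitrogen N8 carries a formal positive charge and four carbon groups: three methyl groups and one ethyl group. C6 is the methylene carbon of that ethyl group. It is bonded to N8 on one side and to a methyl group on the other, and it bears two hydrogens. Br1 is an anion with nothing attached.

The products are ethyl bromide, `C[CH2:6][Br:1]`, and trimethylamine, `C[N:8](C)C`. Both are neutral, so the two opposite formal charges of the starting pair are gone at the end. Only two bonds are involved. Br1-C6 forms. C6-N8 breaks. Everything else in the drawing stays as it is.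

That leaves a handful of plain questions. How high is the climb from the paired ions to the top? Where along the bond changes does the top lie? Where on the way does each of the two bonds reach the midpoint of its own change? And what does the molecule look like close to the product end?

Two conventions come in here. On energies, energies are given in electronic energy at B3LYP-D3(BJ)/ma-def2-SVP (with p functions on hydrogen) in a conductor-like polarizable continuum model of acetonitrile, unless something else is named, and a barrier is counted from the complex of the two partners; the geometries were optimised in that medium too. On the bonds, by bond order is meant the Wiberg bond order in the IAO basis, by charge the IAO charge.

Start in the middle of the path and look at C6, with the bromine on one side and the nitrogen on the other. 51% into the stretch of the path in which the bonds change, the electronic energy at B3LYP-D3(BJ)/ma-def2-SVP (with p functions on hydrogen) in a conductor-like polarizable continuum model of acetonitrile stands at 38.0 kcal/mol above the complex of the two partners; Br1-C6 is 2.52 Å long (bond order 0.40), C6-N8 is 2.23 Å long (0.36).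

Where is the top from here? In the calculation, the transition state comes at 61% of the stretch of the path in which the bonds change, and judged by how far the bond changes have come, the transition state is late.

Now the two bonds, each taken by itself. C6-N8 reaches half of its change at 43% of the stretch of the path in which the bonds change. Br1-C6 reaches half of its change at 57% of that stretch. As for the overall form of the route, the path runs in one stage.

Next, look close to the product end, where the amine is leaving and the bromine has come up to C6. What are the two distances there, and where does the energy stand? 96% into the stretch of the path in which the bonds change, the electronic energy at B3LYP-D3(BJ)/ma-def2-SVP (with p functions on hydrogen) in a conductor-like polarizable continuum model of acetonitrile stands at 33.5 kcal/mol above the complex of the two partners; Br1-C6 is 2.11 Å long (bond order 0.86), C6-N8 is 2.69 Å long (0.05).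

What remains is the height of the climb itself. The path has a barrier in electronic energy above the complex of the two partners at B3LYP-D3(BJ)/ma-def2-SVP (with p functions on hydrogen) in a conductor-like polarizable continuum model of acetonitrile that comes to 38.8 kcal/mol. A second energy evaluation on the same geometries gives a barrier in electronic energy above the complex of the two partners at ωB97M-V/def2-TZVP//B3LYP-D3(BJ)/ma-def2-SVP (with p functions on hydrogen) in a conductor-like polarizable continuum model of acetonitrile that comes to 42.6 kcal/mol.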